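`CC(=O)[C:5]#[N+:9][O-:1].C1C[C:4](=[O:6])C1`

An acetyl group sits directly on C5 of `CC(=O)[C:5]#[N+:9][O-:1]`, whose C5-N9 triple bond ends at N9, which carries a formal positive charge and is bonded to O1, which carries a formal negative charge. The partner is cyclobutanone, `C1C[C:4](=[O:6])C1`, where two methylene groups of the four-membered ring flank the carbonyl carbon C4, and C4 carries O6 by a double bond. The product as drawn is `CC(=O)[C:5]1=[N:9][O:1][C:4]2(CCC2)[O:6]1`. The step drawn here, read from left to right, is a 1,3-dipolar cycloaddition of a nitrile oxide to a carbonyl group. Two bonds form: C5-O6 joins the nitrile oxide carbon to the carbonyl oxygen, and O1-C4 joins the nitrile oxide oxygen to the carbonyl carbon. O6-C4 drops to a single bond, and C5-N9, triple in the reactant, is drawn double in the product, where N9 and O1 are uncharged. The new ring has five atoms: C5, N9, O1, C4 and O6. C4 now bears both ring oxygens and is the spiro centre shared with the four-membered ring, and C5 bears the acetyl group, O6 and the double bond to N9. Both barriers are electronic energies in the gas phase, counted from the separated molecules, on geometries from B3LYP-D3(BJ)/def2-SVP. Between M06-2X/def2-TZVP and ωB97M-V/def2-TZVP this step's barrier moves by -3.3 kcal/mol: from 15.7 kcal/mol to 12.4 kcal/mol. Its class, 69 steps computed alike, has a median of -3.2 kcal/mol for that change, with eight of ten from -3.7 kcal/mol to -2.6 kcal/mol: this step lies inside that span. What carries over to a next step computed alike is the barrier at M06-2X/def2-TZVP plus the class's median, with an allowance of 0.6 kcal/mol, as an estimate of the barrier at ωB97M-V/def2-TZVP: eight of ten or more of the counted steps lay inside. For this step the sum of 15.7 kcal/mol and the median is 12.5 kcal/mol; the barrier at ωB97M-V/def2-TZVP is 12.4 kcal/mol, 0.1 kcal/mol away, within the allowance; without the median the distance is 3.3 kcal/mol. The 69 steps counted include this step.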